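Which groups sit on or next to the reacting atoms can be read straight from the drawing: `C[SiH2:7][CH2:8]/[CH:5]=[CH:6]/C1OCCO1>>C[SiH2:7][C@H:6](C1OCCO1)[CH:5]=[CH2:8]`. On the left stands the open-chain silane `C[SiH2:7][CH2:8]/[CH:5]=[CH:6]/C1OCCO1`. Si7 carries a methyl group and two hydrogens, and its fourth bond goes to C8. C8 is a methylene carbon, bonded to Si7 on one side and to C5 on the other. C5 carries one hydrogen and is joined by a double bond, drawn trans, to C6. C6 also carries one hydrogen, and its remaining bond goes to a dioxolane ring, a five-membered ring of three carbons and two oxygens. The ring is attached through its acetal carbon, the carbon between the two oxygens, so both oxygens stand two bonds away from C6.

On the right stands `[CH2:8]=[CH:5][C@H:6]([SiH2:7]C)C1OCCO1`. Si7 still carries its methyl group and two hydrogens, but its fourth bond now goes to C6. C6 has become a saturated carbon with four different groups: Si7, a hydrogen, the dioxolane ring and C5. It is a stereocentre, and the drawing gives its configuration. C5 still carries one hydrogen and is now joined by a double bond to C8, a methylene end.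

The step drawn here, read from left to right, is a 1,3-silyl shift of an allylsilane.

The two sides are isomers, and neither carries a formal charge. In this step one bond forms and one breaks. Si7-C6 forms. Si7-C8 breaks. Within the chain of three carbons, C8-C5 rises to a double bond and C5-C6 drops to a single bond. The chain itself stays connected in the same order, C8 to C5 to C6, and silicon moves from one end of it to the other. The carbon that receives silicon is the one bearing the dioxolane ring, and the carbon that gives silicon up bears only hydrogens besides. The ring, the methyl group and the two hydrogens on Si7 are drawn alike on both sides.

A bond's progress is the share made of its change in Wiberg bond order from end to end of the path; the energies, electronic, in the gas phase, at B3LYP-D3(BJ)/def2-SVP, count from the minimum at the reactant end of the path. The step has a barrier of 50.7 kcal/mol and a reaction energy of +0.3 kcal/mol. At the saddle point Si7-C6 measures 2.37 Å (bond order 0.24) and Si7-C8 measures 2.33 Å (bond order 0.26). On the mean the two forming and breaking bonds have come 49% of their way at the saddle point; the 181 steps of its class computed alike show a median of 51%, eight of ten between 49% and 53%: this step lies at the lower edge of that span, within a point of its end. These steps split at their median reaction energy, +4.2 kcal/mol: the less uphill half has its saddle points at a median of 51%, the other half at 53%: in this class the bonds have come less far at the saddle points of the less uphill steps; this step is of the less uphill half. Three classes computed alike, in the order of their median reaction energies, each with that median and with the median of how far the bonds have come at its saddle points: 417 steps of the kind a 1,3-dipolar cycloaddition of an azimine to an alkyne: -50.3 kcal/mol, 30%; 97 steps of the kind a [2,3]-sigmatropic rearrangement of an allylic sulfoxide or selenoxide (the Mislow-Evans type): -10.3 kcal/mol, 45%; this step's own class, 181 steps: +4.2 kcal/mol, 51%. Over the steps of this step's class the bond in Si7-C6's place is the further along at the saddle point in 0 of every 100, the one in Si7-C8's place in 98; in 2 the two are level or no call can be made; in this step Si7-C8 is the further along. A next step of this step's class has 2 points to allow for around the class's median: eight of ten or more of its steps keep within that; less far the less uphill that next step is. At the more reliable ωB97M-V/def2-TZVP the median reaction energy for the [2,3]-sigmatropic rearrangement of an allylic sulfoxide or selenoxide would be about -1 kcal/mol in place of -10.3 kcal/mol. In solution an allylic sulfoxide is as a rule more stable than its sulfenate, so that rearrangement usually runs slightly uphill.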